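`C[CH2:1][CH2:8][NH:2][NH:5]C(=O)O`

Let us start, as you always do, with the bonds that have to be made and broken. C1-H5 forms. C8-C1 breaks, and N5-H5 breaks. Here is the whole step with its labels: `C[CH2:1][CH2:8][NH:2][NH:5]C(=O)O>>[O-]/C(O)=[N:5]/[NH+:2]=[CH2:8].C[CH3:1]`.

Now read the reactant `C[CH2:1][CH2:8][NH:2][NH:5]C(=O)O` with me. C1 is a methylene carbon of the propyl chain, and it is bonded to C8. C8 is bonded to N2, N2 is bonded to N5, and N5 carries H5 as well as the carboxylic acid group. Where does H5 end up? On C1. With C8-C1 gone, C1 leaves with its methyl neighbour and with H5 as ethane, `CC`. What stays behind? The fragment `[O-]/C(O)=[N:5]/[NH+:2]=[CH2:8]`, in which C8 is a terminal methylene carbon. C8-N2 rises to a double bond. As drawn, N2 carries a positive formal charge and one oxygen of the former acid group a negative one, while N5 is now doubly bonded to the carbon of that group, whose C=O drops to a single bond.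

So you have one hydrogen travelling from N5 to C1 while the chain is cut between C8 and C1. How high is the barrier for that? And how does the number depend on the level at which you ask for it? Before any energy, the convention: the level is B3LYP-D3(BJ)/def2-SVP in the gas phase and the energies are given in electronic energy, unless something else is named; a barrier is counted from the minimum at the reactant end of the path. The saddle point and the minima on both sides were optimised at B3LYP-D3(BJ)/def2-SVP; each of the other levels is a single point on those structures.

Take the shifts one level at a time, in the order of the names. What happens when the same functional and basis set are used with the dispersion term left out? In this calculation, set against B3LYP-D3(BJ)/def2-SVP, B3LYP/def2-SVP//B3LYP-D3(BJ)/def2-SVP raises the barrier, counted from the minimum at the reactant end of the path, by 1.1 kcal/mol, both in electronic energy in the gas phase. Next comes a level with another functional and another basis set, and there set against B3LYP-D3(BJ)/def2-SVP, M06-2X/def2-TZVP//B3LYP-D3(BJ)/def2-SVP raises the barrier, counted from the minimum at the reactant end of the path, by 5.3 kcal/mol, both in electronic energy in the gas phase. And the third one? For that level, set against B3LYP-D3(BJ)/def2-SVP, ωB97M-V/def2-TZVP//B3LYP-D3(BJ)/def2-SVP raises the barrier, counted from the minimum at the reactant end of the path, by 5.1 kcal/mol, both in electronic energy in the gas phase.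

Now you can look at the barriers themselves, in the same order of levels. As computed, keeping the structures of the saddle point and of the minima on both sides as B3LYP-D3(BJ)/def2-SVP gave them, the barrier in electronic energy above the minimum at the reactant end of the path in the gas phase is 72.4 kcal/mol at B3LYP-D3(BJ)/def2-SVP, 73.4 kcal/mol at B3LYP/def2-SVP, 77.7 kcal/mol at M06-2X/def2-TZVP and 77.5 kcal/mol at ωB97M-V/def2-TZVP.

What about the two ends of the path? Where does the product side stand against the reactant side? The geometry's own level yields a reaction energy in electronic energy between the minima at the two ends of the path at B3LYP-D3(BJ)/def2-SVP in the gas phase that comes to 31.7 kcal/mol. The single point with the dispersion term left out has a reaction energy in electronic energy between the minima at the two ends of the path at B3LYP/def2-SVP//B3LYP-D3(BJ)/def2-SVP in the gas phase that comes to 31.2 kcal/mol. Then you meet a reaction energy in electronic energy between the minima at the two ends of the path at M06-2X/def2-TZVP//B3LYP-D3(BJ)/def2-SVP in the gas phase that comes to 35.2 kcal/mol. The list closes with a reaction energy in electronic energy between the minima at the two ends of the path at ωB97M-V/def2-TZVP//B3LYP-D3(BJ)/def2-SVP in the gas phase that comes to 36.2 kcal/mol.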